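`C[C@:3]1(c2ccc([N+](=O)[O-])cc2)[CH:8]=[CH:9][CH2:5][S:1]1(=O)=O>>C/[C:3](c1ccc([N+](=O)[O-])cc1)=[CH:8]\[CH:9]=[CH2:5].O=[S:1]=O`

`CC(C)C[C@@:3]1(C)[CH:8]=[CH:9][CH2:5][S:1]1(=O)=O>>CC(C)C/[C:3](C)=[CH:8]/[CH:9]=[CH2:5].O=[S:1]=O`

As drawn, from left to right, either reaction is a cheletropic loss of sulfur dioxide from a 3-sulfolene to a diene.

The 4-nitrophenyl member and the isobutyl member share one core, a five-membered ring of one sulfur and four carbons. S1 carries two oxygens, each drawn with a double bond, and closes the ring through its bonds to C3 and C5. C8 and C9 link these two carbons, with C8 joined to C3 and C9 joined to C5. The ring double bond is C8-C9. C5 is a methylene carbon, and C3 bears no hydrogen: a methyl group is one of its substituents in both members. Two bonds break in each reaction, C3-S1 and C5-S1, and no bond forms between atoms that were apart in the reactant. C3-C8 rises to a double bond, C9-C5 rises to a double bond, and C8-C9 drops to a single bond. The products are sulfur dioxide, which holds S1 and its two oxygens, and an open-chain conjugated diene running C3, C8, C9, C5, with C5 as its methylene end. The one group that is changed stands on C3, directly on an atom of the breaking bond C3-S1, and it stays on that carbon in the diene. In the 4-nitrophenyl member it is a benzene ring bound to C3 through one ring carbon, with a nitro group on the opposite ring carbon. In the isobutyl member it is a methylene carbon bound to C3, and that methylene carries a carbon with two methyl groups.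

At 1.0 kcal/mol or less a gap counts as too close to call; either member's barrier starts from the reactant at its lowest located minimum; both kinds of energy rest on the geometries computed at B3LYP-D3(BJ)/def2-SVP, and the harmonic frequencies are computed there too; the numbers compared are barriers at B3LYP-D3(BJ)/def2-SVP in the gas phase; a free energy here means 298.15 K and an ideal gas at 1 atm for every molecule.

In electronic energy the calculation gives 18.1 kcal/mol for the 4-nitrophenyl member and 22.5 kcal/mol for the isobutyl member: the two lie 4.4 kcal/mol apart, and the 4-nitrophenyl member has the lower barrier.

The barriers in free energy are 15.5 kcal/mol for the 4-nitrophenyl member and 19.4 kcal/mol for the isobutyl member; the gap is 3.9 kcal/mol, and the lower barrier is the 4-nitrophenyl member's.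

Going from electronic energy to free energy, the barrier of the 4-nitrophenyl member moves by -2.6 kcal/mol, that of the isobutyl member by -3.1 kcal/mol; taken as the isobutyl member's barrier less the 4-nitrophenyl member's, the gap is +4.4 kcal/mol in electronic energy and +3.9 kcal/mol in free energy, a move of 0.5 kcal/mol.

Across 397 counted pairs of 293 reactions in this class, a single barrier moves by a median of 2.5 kcal/mol, the gap of a pair by a median of 0.4 kcal/mol, signs left aside; eight of ten gaps stay within 1.2 kcal/mol; counted over the 225 pairs whose gap is called in electronic energy: the same order in free energy in 179, the other order in none, too close to call in 46; the count takes in this pair too.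

If a further pair of this class is in question, carry the gap over from electronic energy to free energy unchanged and allow 1.2 kcal/mol, which covers eight cases of ten; a barrier by itself moves by 2.5 kcal/mol in the median, at least twice as far as a gap (0.4 kcal/mol); how true the harmonic treatment is lies outside these numbers.

Here the gap moves by 0.5 kcal/mol, which is within the allowance of 1.2 kcal/mol; the pair's order holds: the 4-nitrophenyl member has the lower barrier in electronic energy and in free energy.

How often such an estimate holds was counted on some computed cases of the class; for further cases it may hold less often.

The electronic barriers are better taken from ωB97M-V/def2-TZVP, which on the same geometries gives 32.6 kcal/mol for the 4-nitrophenyl member and 36.0 kcal/mol for the isobutyl member.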